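`CC[S:9]([CH2:2][CH3:5])=[N:8]S(=O)(=O)c1ccccc1`

Three bonds are at stake, H5-N8 to be made and H5-C5 and C2-S9 to be broken, in the reaction `CC[S:9]([CH2:2][CH3:5])=[N:8]S(=O)(=O)c1ccccc1>>[CH2:5]=[CH2:2].CC[S:9][NH:8]S(=O)(=O)c1ccccc1`. The step drawn here, read from left to right, is a syn elimination of a sulfilimine over five centres, the nitrogen taking the beta hydrogen, giving an alkene and a sulfenamide. On the left stands one molecule, the sulfilimine, in which S9 bears two ethyl groups and a double bond to N8, and N8 bears a benzenesulfonyl group. C2 and C5 belong to one of these ethyl groups: C2 is its methylene carbon, joined to S9, and C5 is its methyl carbon, with H5 among its three hydrogens. Apart from C2-S9 and the bond that links them, these two carbons carry hydrogen alone, with no further carbon group on either. The drawing places no formal charge on S9 or N8, on either side. The five centres are S9, N8, H5, C5 and C2. On the right stand two molecules. One is ethene, made up of C5, C2 and their four remaining hydrogens, and here C5-C2 rises to a double bond. The other is the sulfenamide, in which the former H5 sits on N8 through the new H5-N8 bond. H5-C5 is gone from this side, and S9 has lost C2 through the break of C2-S9. The sulfur-nitrogen bond, drawn double on the left, is drawn single on the right.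

Geometries, harmonic frequencies and energies are all computed at B3LYP-D3(BJ)/def2-SVP in the gas phase; in this class one molecule becomes two; a reaction energy here is the product side's energy less the reactant side's, taken between the separate, relaxed molecules of the two sides. The electronic reaction energy of this step, 1.5 kcal/mol, becomes -1.3 kcal/mol with zero-point energy: the correction amounts to -2.8 kcal/mol. Zero-point energy is what vibrations hold even at absolute zero, and the correction is its change from the reactant side to the product side; where one molecule splits, some of its vibrations turn into translation and rotation of the two parts, which takes from the product side's zero-point energy. Taking every class together, over 8,900 computed steps in which one molecule becomes two, none larger than 27 non-hydrogen atoms, the corrections centre on a median of -3.7 kcal/mol, with four in five between -5.0 kcal/mol and -2.4 kcal/mol; without a class to go by, the rule by the count of molecules gives the estimate: the electronic reaction energy less 3.7 kcal/mol, with a margin of 1.3 kcal/mol. Within the class, over 95 counted steps, the correction has its median at -2.6 kcal/mol; -3.0 kcal/mol to -2.3 kcal/mol holds four of five; the step told here stands inside that range. For a further step of the class: take 2.6 kcal/mol off its electronic reaction energy to obtain the one with zero-point energy; margin 0.4 kcal/mol, and at least four in five of the counted corrections lie that near the median; such a margin covers the correction alone and says nothing of how accurate either reaction energy is. This step by the count of molecules: -2.2 kcal/mol, against -1.3 kcal/mol from the calculation, a gap of 0.9 kcal/mol, inside the count's margin of 1.3 kcal/mol. By the class's median, 1.5 kcal/mol less 2.6 kcal/mol, the estimate for this step is -1.1 kcal/mol: a gap of 0.2 kcal/mol to the computed -1.3 kcal/mol, inside the class's margin of 0.4 kcal/mol; on this step the class's rule is the closer of the two. This step's electronic reaction energy is better taken from ωB97M-V/def2-TZVP, which on the same geometries gives +7.3 kcal/mol. With zero-point energy that makes +4.5 kcal/mol, which is uphill, not downhill.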